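Here is the structure: `c1c2c[c:1](oc2ccc1C)[C:4](=[O:5])[N:8]([c:7]1[nH:3]nc[cH:6]1)[CH2:2]c1sccc1`. Start at the methyl group on the benzene half of the benzofuran and walk across to the furan half, where C1, next to the ring oxygen, carries the carbonyl carbon C4. C4 holds O5 and is bonded to N8. N8 has two other partners: C2, a methylene leading to a thiophene ring, and C7, a pyrazole carbon whose neighbouring ring nitrogen carries H3. The moving part is C4-N8. No bond forms or breaks: this is a rotation about the carbon-nitrogen bond of an N-aryl amide. The numbers in these notes come from one source. The origin of the geometries and energies is OrbMol v2 (a neural network potential). Ahead of them came a blind forecast, made from the drawing and the motion alone.

The forecaster began with the bond C4-N8, which keeps partial double-bond character as the lone pair on N8 spreads into the carbonyl. Two neighbours seemed to weaken this, with the pyrazole ring competing for that lone pair and the electron-rich benzofuran donating into the carbonyl, so the barrier looked set to fall below that of a simple dialkyl amide. The start added something special: with C7 on the side of O5, H3 could reach O5 and close a hydrogen-bonded ring, making that minimum unusually deep. The contact had to break during the turn and nothing in the gas phase paid it back, so the forecaster pushed the estimate up. The thienylmethyl group and the benzofuran had to pass each other, yet the turn also relieved some strain between them, and the forecaster counted the net effect as modest. At the saddle the lone pair on N8 was pictured lying roughly perpendicular to the carbonyl system, with N8 pyramidalised, the amide resonance gone and C4-N8 stretched almost to a single bond. The pyrazole, the forecaster reasoned, could then take up some density from N8.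

Now the calculation. Counting starts at the starting minimum, with gas-phase electronic energy. It puts a 14.3 kcal/mol barrier on this turn. The path was traced from a single initial conformer. On the barrier the forecaster offered 18.0 kcal/mol, which is 3.7 kcal/mol too high. The second minimum sits 1.0 kcal/mol below the first. The same saddle point costs 15.3 kcal/mol for the reverse step. The potential was trained to match ωB97M-V with def2-TZVPD.

Next, the geometry. In the first minimum C7 stands on the side of O5, and in the second minimum C2 does. The torsion O5-C4-N8-C2 passes from about 165° in the first minimum to 67° in the transition state and to about 0° in the second minimum. At the transition state the torsion O5-C4-N8-C7 comes to -68°; it is about 0° in the first minimum and about -160° in the second minimum. At the transition state C7 and C2 straddle the carbonyl plane and lean toward O5. C4-N8 moves from 1.37 Å in the first minimum to 1.43 Å in the transition structure and to 1.38 Å in the second minimum. On the axis at the transition state the forecaster gave 1.44 Å, which is 0.01 Å too long. The angle sum at N8 is 358° in the first minimum, about 345° at the transition state and 356° in the second minimum. C4-O5 passes from 1.22 Å in the first minimum to 1.21 Å in the transition state and to 1.22 Å in the second minimum. C4-C1 measures 1.47 Å in the transition structure, against 1.49 Å in the first minimum and 1.48 Å in the second minimum. H3···O5 goes from 2.0 Å in the first minimum to 2.4 Å in the transition structure and to 3.9 Å in the second minimum. The group joined through C1-C4 turns as well. The group joined through N8-C7 turns as well. The twist about N8-C7 (zero when flat) goes from about 0° in the first minimum to about 45° in the transition structure and to about 55° in the second minimum. Only one of the two ways over the top was followed.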